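`CC[C@H:1]1C[N:2]1[CH3:8]`

Start with the bonds, and take them by their labels. C1-H1 breaks, C8-H8 breaks, and H1-H8 forms. That is the whole list you can read from the drawing `CC[C@H:1]1C[N:2]1[CH3:8]>>CC[C:1]1=[N+:2]([CH2-:8])C1.[H][H]`.

Now look at where these atoms sit. In the reactant `CC[C@H:1]1C[N:2]1[CH3:8]` C1 is a carbon of a three-membered ring, it carries the ethyl group and H1, and it is bonded to N2. C8 is the methyl carbon on N2, and H8 is one of its hydrogens. What leaves? The two hydrogens leave as `[H][H]`. What stays? The ring stays closed in `[CH2-:8][N+:2]1=[C:1](CC)C1`, which is drawn with a double bond from C1 to a positively charged N2 and with a negative charge on C8.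

You need one convention from here on: unless something else is named, an energy here is an electronic energy at B3LYP-D3(BJ)/def2-SVP in the gas phase, and a barrier is counted from the minimum at the reactant end of the path. The saddle point and the minima on both sides of it were optimised at B3LYP-D3(BJ)/def2-SVP, and every other level named below is a single point on those geometries.

So here are the open questions. How high is the barrier for this loss of two hydrogens? And by how much does the number differ when you change the level?

Take the shifts one level at a time, beginning with the same basis set. For that level, going from B3LYP-D3(BJ)/def2-SVP to B3LYP/def2-SVP//B3LYP-D3(BJ)/def2-SVP, in electronic energy in the gas phase, raises the barrier, counted from the minimum at the reactant end of the path, by 1.5 kcal/mol. Next comes a level with another basis set, where going from B3LYP-D3(BJ)/def2-SVP to M06-2X/def2-TZVP//B3LYP-D3(BJ)/def2-SVP, in electronic energy in the gas phase, raises the barrier, counted from the minimum at the reactant end of the path, by 8.6 kcal/mol. For the remaining level, going from B3LYP-D3(BJ)/def2-SVP to ωB97M-V/def2-TZVP//B3LYP-D3(BJ)/def2-SVP, in electronic energy in the gas phase, raises the barrier, counted from the minimum at the reactant end of the path, by 9.1 kcal/mol.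

Now you can take the barriers themselves, in the same order of levels: on the geometries optimised at B3LYP-D3(BJ)/def2-SVP, the saddle point's and those of the minima on both sides, the barrier in electronic energy above the minimum at the reactant end of the path in the gas phase comes to 81.2 kcal/mol at B3LYP-D3(BJ)/def2-SVP, 82.7 kcal/mol at B3LYP/def2-SVP, 89.7 kcal/mol at M06-2X/def2-TZVP and 90.2 kcal/mol at ωB97M-V/def2-TZVP.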